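`FC(F)(F)/[CH:2]=[CH:5]/[CH:1]=[CH2:7].O=C1C=C(Br)C(=O)[CH:3]=[CH:4]1`

Two carbon-carbon bonds have to be made here: C7-C4 forms and C2-C3 forms. C7-C1, C5-C2 and C4-C3 each drop to a single bond, and C1-C5 rises to a double bond. Nothing comes off either partner. The open-chain partner, `[CH2:7]=[CH:1]/[CH:5]=[CH:2]/C(F)(F)F`, is a diene with a methylene end at C7 and the trifluoromethyl group on C2 at its other end. The second partner, `O=C1[CH:4]=[CH:3]C(=O)C(Br)=C1`, is a six-membered ring with two carbonyl groups and a bromine. Its reacting double bond is C4-C3, the one whose carbons each carry a hydrogen. The double bond with the bromine on it stays as drawn. In the product, a new six-membered ring runs through C3, C2, C5, C1, C7 and C4.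

As drawn, from left to right, this step is a Diels-Alder reaction.

The saddle point and the minima on both sides were optimised at B3LYP-D3(BJ)/def2-SVP, and every other level below is a single point on those structures. At the saddle point the reacting atoms form a six-membered ring, and the transition state is endo.

For anyone planning this reaction, the open questions are plain. How high is the barrier at the geometry's own level? How much energy separates starting materials and product? And if someone hands me this saddle point at another level, how far apart are the numbers?

Unless something else is named, an energy here is an electronic energy at B3LYP-D3(BJ)/def2-SVP in the gas phase, and a barrier is counted from the separated molecules. For the climb, the calculation gives a barrier in electronic energy above the separated molecules at B3LYP-D3(BJ)/def2-SVP in the gas phase that comes to 7.8 kcal/mol. The whole change from the two partners to the ring product comes out as a reaction energy of -42.1 kcal/mol in electronic energy between the separate, relaxed molecules of the two sides at B3LYP-D3(BJ)/def2-SVP in the gas phase.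

The first single point changes the basis set alone. For the climb, it has a barrier in electronic energy above the separated molecules at B3LYP-D3(BJ)/def2-TZVP//B3LYP-D3(BJ)/def2-SVP in the gas phase that comes to 13.5 kcal/mol. For the whole change, it has a reaction energy of -30.9 kcal/mol in electronic energy between the separate, relaxed molecules of the two sides at B3LYP-D3(BJ)/def2-TZVP//B3LYP-D3(BJ)/def2-SVP in the gas phase. In electronic energy in the gas phase, the change from B3LYP-D3(BJ)/def2-SVP to B3LYP-D3(BJ)/def2-TZVP//B3LYP-D3(BJ)/def2-SVP raises the barrier, counted from the separated molecules, by 5.7 kcal/mol.

Now a different method on those structures. The saddle point stands at a barrier in electronic energy above the separated molecules at ωB97M-V/def2-TZVP//B3LYP-D3(BJ)/def2-SVP in the gas phase that comes to 15.4 kcal/mol. The product side comes with a reaction energy of -42.4 kcal/mol in electronic energy between the separate, relaxed molecules of the two sides at ωB97M-V/def2-TZVP//B3LYP-D3(BJ)/def2-SVP in the gas phase. In electronic energy in the gas phase, the change from B3LYP-D3(BJ)/def2-SVP to ωB97M-V/def2-TZVP//B3LYP-D3(BJ)/def2-SVP raises the barrier, counted from the separated molecules, by 7.7 kcal/mol.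

One level remains. Here the saddle point stands at a barrier in electronic energy above the separated molecules at ωB97X-D/def2-TZVP//B3LYP-D3(BJ)/def2-SVP in the gas phase that comes to 17.3 kcal/mol. The product side comes with a reaction energy of -40.1 kcal/mol in electronic energy between the separate, relaxed molecules of the two sides at ωB97X-D/def2-TZVP//B3LYP-D3(BJ)/def2-SVP in the gas phase. In electronic energy in the gas phase, the change from B3LYP-D3(BJ)/def2-SVP to ωB97X-D/def2-TZVP//B3LYP-D3(BJ)/def2-SVP raises the barrier, counted from the separated molecules, by 9.6 kcal/mol.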